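`O=[C:1]1[NH:4][CH:6]=[CH:8][CH2:3]1`

One bond has to be made and one has to be broken: C8-H3 forms and C3-H3 breaks. The hydrogen H3 moves from C3 to the neighbouring ring carbon C8, written out as `O=[C:1]1[NH:4][CH:6]=[CH:8][CH2:3]1>>[O-][C:1]1=[CH:3][CH2:8][CH:6]=[NH+:4]1`.

The starting material `O=[C:1]1[CH2:3][CH:8]=[CH:6][NH:4]1` is a five-membered ring holding the carbonyl carbon C1, the nitrogen N4, then C6, C8 and C3. C3 is the methylene carbon next to the carbonyl group, and C6 and C8 share a double bond. In the product `[O-][C:1]1=[CH:3][CH2:8][CH:6]=[NH+:4]1` the drawing has changed all round the ring. C8 is now the methylene carbon. C1-C3 rises to a double bond, C8-C6 and the carbonyl bond from C1 to oxygen drop to single bonds, and C6-N4 rises to a double bond. The oxygen on C1 is drawn with a negative charge and N4 with a positive one, while the starting ring carries no formal charges at all.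

That leaves a chemist with plain questions. How high is the barrier for pushing a hydrogen from one carbon to its direct neighbour? How much energy separates the charged drawing from the neutral one? And how far does the answer depend on the level chosen for the energies?

The conventions come before any energy: the level is B3LYP-D3(BJ)/def2-SVP in the gas phase and the energies are given in electronic energy, unless something else is named; a barrier is counted from the minimum at the reactant end of the path. The saddle point and the minima on both sides were optimised at that level, and every other level is a single point on those geometries.

As for the hydrogen shift, on the geometries optimised at B3LYP-D3(BJ)/def2-SVP, the saddle point's and those of the minima on both sides, the barrier in electronic energy above the minimum at the reactant end of the path in the gas phase comes to 52.0 kcal/mol at B3LYP-D3(BJ)/def2-SVP, 51.9 kcal/mol at B3LYP/def2-SVP and 54.0 kcal/mol at ωB97M-V/def2-TZVP.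

The reaction energies come next, in the same order of levels. At the geometry's own level the calculation gives a reaction energy of 35.0 kcal/mol in electronic energy between the minima at the two ends of the path at B3LYP-D3(BJ)/def2-SVP in the gas phase. With the dispersion term left off, the step has a reaction energy of 35.0 kcal/mol in electronic energy between the minima at the two ends of the path at B3LYP/def2-SVP//B3LYP-D3(BJ)/def2-SVP in the gas phase. The third level returns a reaction energy of 35.4 kcal/mol in electronic energy between the minima at the two ends of the path at ωB97M-V/def2-TZVP//B3LYP-D3(BJ)/def2-SVP in the gas phase.

Now the shifts of the barrier. For the dispersion term, at B3LYP-D3(BJ)/def2-SVP, in electronic energy, the D3(BJ) dispersion term moves the barrier, counted from the minimum at the reactant end of the path, by 0.2 kcal/mol, which counts as about the same. For the remaining level, set against B3LYP-D3(BJ)/def2-SVP, ωB97M-V/def2-TZVP//B3LYP-D3(BJ)/def2-SVP raises the barrier, counted from the minimum at the reactant end of the path, by 2.0 kcal/mol, both in electronic energy in the gas phase.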